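Which bonds have to be made and broken in `C[CH2:7][OH:1].C/[N:3]=[CH:6]/CC1OCCO1>>C[CH:7]=[O:1].C[NH:3][CH2:6]CC1OCCO1`, and between which named atoms?

The step drawn here, read from left to right, is an uncatalysed transfer of two hydrogens from an alcohol to an imine.

H7-C6 and H1-N3 are the new bonds of the product side; H7-C7 and O1-H1 are gone. H7 passes from C7 to C6, and H1 passes from O1 to N3. C7-O1 rises to a double bond, and C6-N3 drops to a single bond. On the left, the alcohol is ethanol: C7 carries a methyl group, O1, H7 and a second hydrogen, and O1 carries H1. The imine has a methyl group on N3, while C6 carries one hydrogen and a methylene group. That methylene group leads to the carbon between the two oxygens of a five-membered ring, a cyclic acetal. On the right, ethanol has become acetaldehyde, in which C7 carries its methyl group and one hydrogen and is double-bonded to O1. The imine has become an amine: N3 carries the methyl group, the former H1 and C6, and C6 carries the former H7, its original hydrogen and the methylene group.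

Reaction energies are differences between the separate, relaxed molecules of the two sides; the two levels differ in how the energy is computed, not in the structures: the geometries are those of B3LYP-D3(BJ)/def2-SVP; electronic energies in the gas phase are used throughout. At M06-2X/def2-TZVP this step's reaction energy is -4.3 kcal/mol; at ωB97M-V/def2-TZVP it is -5.4 kcal/mol, a shift of -1.1 kcal/mol. Over 168 counted steps of this class, the median shift is -1.2 kcal/mol and eight of ten fall between -1.6 kcal/mol and -0.9 kcal/mol; this step is among those counted and lies inside that span. Given a further step of the class, the class's rule gives that step's reaction energy at ωB97M-V/def2-TZVP as the one at M06-2X/def2-TZVP less 1.2 kcal/mol, with a margin of 0.4 kcal/mol, that span's farthest reach from its median; the margin tells how well the one level can stand in for the other in this class, not how accurate either is. On this step: -4.3 kcal/mol less 1.2 kcal/mol gives -5.5 kcal/mol; the calculation at ωB97M-V/def2-TZVP has -5.4 kcal/mol, a gap of 0.1 kcal/mol, inside the margin.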